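The ylide `[CH3:1][CH2:2][N+:8](C)(C)[CH-:5][c:9]1ccccc1F` carries a formal positive charge on N8 and a formal negative charge on the neighbouring carbon C5. N8 bears two methyl groups, an ethyl group attached through C2, and C5. C5 bears one hydrogen and an aryl ring joined through C9, with a fluorine on the ring carbon ortho to C9. C1 is the terminal methyl carbon of the ethyl group, and H1 is one of its three hydrogens. The reaction as drawn is `C[N+:8](C)([CH2:2][CH3:1])[CH-:5][c:9]1ccccc1F>>[CH2:1]=[CH2:2].C[N:8](C)[CH2:5][c:9]1ccccc1F`. The step drawn here, read from left to right, is an alpha',beta elimination of a free ammonium ylide over five centres, the ylide carbon taking the beta hydrogen, giving an alkene and a tertiary amine. In this step the H1-C5 bond forms, the H1-C1 bond breaks and the C2-N8 bond is lost. C1-C2 rises to a double bond, giving ethene, `[CH2:1]=[CH2:2]`. The other product is the neutral tertiary amine `C[N:8](C)[CH2:5][c:9]1ccccc1F`, in which N8 now bears three carbon substituents and no formal charge, and C5 bears two hydrogens, the former H1 among them, and no formal charge. In this class one molecule passes through the saddle point; its barriers here are measured from the reactant at its lowest located minimum, at B3LYP-D3(BJ)/def2-SVP, gas phase, on that level's own geometries and harmonic frequencies. Vibrations keep half a quantum each even at absolute zero: the zero-point energy; its change on the way to the saddle point goes into the barrier. This step's barrier: 10.2 kcal/mol in electronic energy, 6.6 kcal/mol with zero-point energy; the correction is -3.6 kcal/mol. In the 35 steps counted for this class the median correction is -3.2 kcal/mol, four in five from -4.0 kcal/mol to -1.6 kcal/mol; this step's correction lies inside that range. On a further step of the class take 3.2 kcal/mol off the electronic barrier and keep a margin of 1.6 kcal/mol: that held in at least four of five counted steps. The rule's answer for this step is 7.0 kcal/mol, the calculated barrier 6.6 kcal/mol; they part by 0.4 kcal/mol: inside the margin.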